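Student: What happens, bond by bond, in `FC(F)(F)[C:1]1=[N:2][C@H:4](c2ccoc2)[CH2:6]1>>FC(F)(F)[C:1](/[N:2]=[CH:4]\c1ccoc1)=[CH2:6]`?

Tutor: Begin with the bonds that have to be made and broken. C6-C4 breaks. Reading across to the other side of the arrow, C6-C1 rises to a double bond, N2-C4 rises to a double bond, and C1-N2 drops to a single bond. Now take the structures slowly, one side at a time. The reactant has a ring of four atoms. Walk round it: C1, N2, C4, C6 and back to C1. The double bond of the ring is C1-N2, and N2-C4, C6-C4 and C6-C1 are single bonds. C1 carries the trifluoromethyl group, C4 carries the furan ring, and C6 is the methylene carbon of the ring. On the product side the ring is gone. The atoms now form a chain in the order C6, C1, N2, C4. C6 is a methylene end on C1, C1 keeps the trifluoromethyl group, and C4 keeps the furan ring. The two double bonds of the chain are C6-C1 and N2-C4, with C1-N2 as the single bond between them. As drawn, from left to right, this step is a four-electron ring opening of a 1-azetine.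

Two conventions are needed for the numbers. For the energies, barriers are counted from the minimum at the reactant end of the path; unless something else is named they are given in electronic energy, in the gas phase, at B3LYP-D3(BJ)/def2-SVP. For the bonds, by bond order is meant the Wiberg bond order in the IAO basis, by charge the IAO charge.

Now follow the path from the reactant end towards the product end, with your eye on C6-C4, the bond that breaks. The path runs in one stage. Where does the transition state lie? The transition state lies at 40% of the stretch of the path in which the bonds change. How long is C6-C4 at that place, and where does the energy stand? 40% into the stretch of the path in which the bonds change, the electronic energy at B3LYP-D3(BJ)/def2-SVP in the gas phase stands at 33.1 kcal/mol above the minimum at the reactant end of the path; C6-C4 is 2.15 Å long (bond order 0.53). How high is the barrier itself? The calculation gives a barrier of 33.1 kcal/mol in electronic energy above the minimum at the reactant end of the path at B3LYP-D3(BJ)/def2-SVP in the gas phase. Beside it stands a barrier of 38.8 kcal/mol in electronic energy above the minimum at the reactant end of the path at ωB97M-V/def2-TZVP//B3LYP-D3(BJ)/def2-SVP in the gas phase. How far has the bond change come at the transition state? Judged by how far the bond change has come at the transition state, 47% (under 40% early, over 60% late), the transition state is central; the per cent of the stretch says where it lies on the way, which is another measure. At what place on the path does C6-C4 pass the middle of its change? C6-C4 reaches half of its change at 41% of the stretch of the path in which the bonds change.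

Look at C6-C4 again, now on the other side of the transition state. 75% into the stretch of the path in which the bonds change, the electronic energy at B3LYP-D3(BJ)/def2-SVP in the gas phase stands at 14.9 kcal/mol above the minimum at the reactant end of the path; C6-C4 is 2.48 Å long (bond order 0.13). Note that the point at 75% of that stretch is not the path's end: its energy stands 26.4 kcal/mol above the minimum at the product end of the path. The step as a whole has a -11.5 kcal/mol reaction energy in electronic energy between the minima at the two ends of the path at B3LYP-D3(BJ)/def2-SVP in the gas phase.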